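Read from the structures, the step `C=[N:9][C@H:8](N)[N:3](C)[CH:4]=C>>C/[N:3]=[CH:8]/N.C=[N:9][CH:4]=C` centres on C8, which carries a hydrogen, an amino group and two further nitrogen atoms, N3 and N9. N3 bears a methyl group and a vinyl group attached through C4, and N9 bears a methylene end through a double bond. Across the arrow, the vinyl group has passed from N3 to N9. C4-N9 forms. N3-C4 breaks. C8-N9 breaks. C8-N3 rises to a double bond. Two molecules leave the step: `C/[N:3]=[CH:8]/N`, which keeps the methyl group on N3 and the amino group on C8, and `C=[CH:4][N:9]=C`, in which N9 links the methylene end to the vinyl group.

At the saddle point the reacting atoms N3, C4, N9 and C8 form a ring of four atoms. This saddle point and the minima on both sides were optimised at B3LYP-D3(BJ)/def2-SVP, and every other level discussed here is a single point on those geometries. The discussion concerns this one saddle point and nothing beyond it. How high does it stand above the reactant end of the path? How far does that figure differ from one level to another? And what separates the two ends of the path at each level?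

Barriers are counted from the minimum at the reactant end of the path; unless something else is named they are given in electronic energy, in the gas phase, at B3LYP-D3(BJ)/def2-SVP. With the basis set kept, going from B3LYP-D3(BJ)/def2-SVP to B3LYP/def2-SVP//B3LYP-D3(BJ)/def2-SVP, in electronic energy in the gas phase, moves the barrier, counted from the minimum at the reactant end of the path, by 0.1 kcal/mol, which counts as about the same. With functional and basis set both replaced, going from B3LYP-D3(BJ)/def2-SVP to M06-2X/def2-TZVP//B3LYP-D3(BJ)/def2-SVP, in electronic energy in the gas phase, moves the barrier, counted from the minimum at the reactant end of the path, by 0.6 kcal/mol, which counts as about the same.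

For the saddle point itself, the barrier in electronic energy above the minimum at the reactant end of the path in the gas phase, always with the saddle point and the minima on both sides as optimised at B3LYP-D3(BJ)/def2-SVP, comes to 63.9 kcal/mol at B3LYP-D3(BJ)/def2-SVP, 63.7 kcal/mol at B3LYP/def2-SVP and 64.4 kcal/mol at M06-2X/def2-TZVP.

Now the two ends of the path, taken in the same order of levels. The calculation gives a 5.8 kcal/mol reaction energy in electronic energy between the minima at the two ends of the path at B3LYP-D3(BJ)/def2-SVP in the gas phase. The single points yield a 3.5 kcal/mol reaction energy in electronic energy between the minima at the two ends of the path at B3LYP/def2-SVP//B3LYP-D3(BJ)/def2-SVP in the gas phase and a 5.9 kcal/mol reaction energy in electronic energy between the minima at the two ends of the path at M06-2X/def2-TZVP//B3LYP-D3(BJ)/def2-SVP in the gas phase.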